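How high is the climb when this sulfide meets this chloride, and which of the two bonds moves first?

Let us take it slowly and begin with the drawing, `CC(C)CC[S:1]C.C=C[CH2:8][Cl:9]>>C=C[CH2:8][S@@+:1](C)CCC(C)C.[Cl-:9]`. On the left, S1 carries two carbon groups: a methyl group and a branched five-carbon chain, whose branching carbon is the third atom along that chain from S1. C8 is a methylene carbon. It bears Cl9 on one side and, on the other, a carbon that starts a carbon-carbon double bond. Both partners on the left are neutral. On the right, S1 carries three carbon groups and a positive charge, and Cl9 stands alone as a chloride anion. So S1-C8 forms and C8-Cl9 breaks.

The step drawn here, read from left to right, is a bimolecular alkylation of a sulfide by an alkyl halide to a sulfonium salt.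

Let us see what a forecaster would make of these structures with no calculation at hand. The forecaster reasoned that S1 would displace Cl9 at C8 in one coupled event. That should give a single transition state and one stage, with no hidden intermediate. The forecaster argued that the neutral sulfur would build up charge only near the transition state, so the carbon-chlorine bond should be stretched already while S1-C8 would still be long. The breaking bond was expected to lead. The forecaster expected a central transition state. It thought that the double bond beside C8 should help through conjugation and should lower the barrier compared with a plain primary alkyl chloride.

Now to the calculation. Energies are given in electronic energy at B3LYP-D3(BJ)/ma-def2-SVP (with p functions on hydrogen) in a conductor-like polarizable continuum model of acetonitrile, unless something else is named, and a barrier is counted from the complex of the two partners; the geometries were optimised in that medium too. By bond order is meant the Wiberg bond order in the IAO basis.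

Where does the transition state lie? The transition state comes at 43% of the stretch of the path in which the bonds change. The atoms to look at there are S1, C8 and Cl9. 43% into the stretch of the path in which the bonds change, the electronic energy at B3LYP-D3(BJ)/ma-def2-SVP (with p functions on hydrogen) in a conductor-like polarizable continuum model of acetonitrile stands at 10.3 kcal/mol above the complex of the two partners; S1-C8 is 2.66 Å long (bond order 0.28), C8-Cl9 is 2.45 Å long (0.38). The blind forecast that the transition state would be central holds: the two forming and breaking bonds have made 45% of their change in bond order at the transition state, on average: by that measure (under 40% early, over 60% late) it is central; where it lies on the way, in per cent of the stretch, is another measure.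

How high is that saddle point? The calculation gives a barrier of 20.5 kcal/mol in electronic energy above the complex of the two partners at ωB97M-V/def2-TZVP//B3LYP-D3(BJ)/ma-def2-SVP (with p functions on hydrogen) in a conductor-like polarizable continuum model of acetonitrile. Next comes a barrier of 10.3 kcal/mol in electronic energy above the complex of the two partners at B3LYP-D3(BJ)/ma-def2-SVP (with p functions on hydrogen) in a conductor-like polarizable continuum model of acetonitrile. The blind forecast of 21.0 kcal/mol for the barrier in electronic energy above the complex of the two partners at B3LYP-D3(BJ)/ma-def2-SVP (with p functions on hydrogen) in a conductor-like polarizable continuum model of acetonitrile came out 10.7 kcal/mol too high.

Do the two bonds change together or one after the other? C8-Cl9 is half changed at 36% of the stretch of the path in which the bonds change, and S1-C8 is half changed at 61% of that stretch. The blind forecast that C8-Cl9 would change before S1-C8 along the path holds: along the path C8-Cl9 changes before S1-C8. On the shape of the path, the forecast that the path would run in one stage holds: the path has a single stage.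

Look once more at S1, C8 and Cl9. 97% into the stretch of the path in which the bonds change, the electronic energy at B3LYP-D3(BJ)/ma-def2-SVP (with p functions on hydrogen) in a conductor-like polarizable continuum model of acetonitrile stands at 2.2 kcal/mol below the complex of the two partners; S1-C8 is 2.02 Å long (bond order 0.83), C8-Cl9 is 3.04 Å long (0.03). The point at 97% of that stretch is not the path's end: its energy stands 8.9 kcal/mol above the minimum at the product end of the path. The calculation finds a -11.1 kcal/mol reaction energy in electronic energy between the minima at the two ends of the path at B3LYP-D3(BJ)/ma-def2-SVP (with p functions on hydrogen) in a conductor-like polarizable continuum model of acetonitrile.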